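`CC(=O)N(C)c1ccccc1-[c:3]1[n:8][n:7][n:9](C)[n:6]1`

Start with the five-membered ring, a tetrazole. C3 carries a benzene ring, and the neighbouring position on that benzene holds an amide nitrogen with a methyl and an acetyl group on it. N9 carries a methyl group. N6 stands between C3 and N9, while N8 and N7 are bare ring nitrogens.

Drawn out, the step is `CC(=O)N(C)c1ccccc1-[c:3]1[n:8][n:7][n:9](C)[n:6]1>>CC(=O)N(C)c1ccccc1[C:3]#[N+:6][N-:9]C.[N:8]#[N:7]`. As drawn, from left to right, this step is a loss of dinitrogen from a 2,5-disubstituted tetrazole to a nitrile imine. Two ring bonds break, C3-N8 and N9-N7. N8 and N7 leave as dinitrogen. What stays behind has C3 triple-bonded to N6, with a positive charge on N6 and a negative charge on N9, which keeps its methyl.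

The forecaster reasoned that the ring was quite stable, so the barrier should be high. The forecaster expected the aryl group on C3 to ease the climb somewhat by spreading the developing dipole. The ortho substituent should twist that ring aside and limit the help. The methyl on N9 should stabilise the negative end only modestly. The forecaster thought dinitrogen exceptionally stable, but it reasoned that the charge-separated nitrile imine would be high in energy. With the ring's stabilisation lost as well, the step should be clearly uphill.

For what follows, energies are given in electronic energy at ωB97M-V/def2-TZVP//B3LYP-D3(BJ)/def2-SVP in the gas phase, unless something else is named, and a barrier is counted from the reactant at its lowest located minimum. The calculation gives the saddle point a barrier in electronic energy above the reactant at its lowest located minimum at ωB97M-V/def2-TZVP//B3LYP-D3(BJ)/def2-SVP in the gas phase that comes to 51.0 kcal/mol. The blind forecast of 42.0 kcal/mol for the barrier in electronic energy above the reactant at its lowest located minimum at ωB97M-V/def2-TZVP//B3LYP-D3(BJ)/def2-SVP in the gas phase lies 9.0 kcal/mol under the calculated value.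

That figure is bare electronic energy, the first of several kinds. Once vibrations enter, the saddle point shows a barrier in electronic energy with zero-point energy above the reactant at its lowest located minimum at ωB97M-V/def2-TZVP//B3LYP-D3(BJ)/def2-SVP in the gas phase that comes to 47.1 kcal/mol. Next comes a barrier in enthalpy above the reactant at its lowest located minimum at ωB97M-V/def2-TZVP//B3LYP-D3(BJ)/def2-SVP in the gas phase that comes to 47.8 kcal/mol. After that stands a barrier in free energy (harmonic, 1 atm) above the reactant at its lowest located minimum at ωB97M-V/def2-TZVP//B3LYP-D3(BJ)/def2-SVP in the gas phase that comes to 46.6 kcal/mol.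

The treatment of low modes after Grimme places each vibration's entropy between that of a harmonic oscillator and that of a free rotor, closer to the rotor the softer the vibration, and leaves zero-point energy and enthalpy harmonic. With that treatment the step shows a barrier in free energy (low modes after Grimme, 1 atm) above the reactant at its lowest located minimum at ωB97M-V/def2-TZVP//B3LYP-D3(BJ)/def2-SVP in the gas phase that comes to 46.6 kcal/mol. Changing the standard state gives a barrier in free energy (harmonic, 1 M) above the reactant at its lowest located minimum at ωB97M-V/def2-TZVP//B3LYP-D3(BJ)/def2-SVP in the gas phase that comes to 46.6 kcal/mol. The same change with the low-mode treatment gives a barrier in free energy (low modes after Grimme, 1 M) above the reactant at its lowest located minimum at ωB97M-V/def2-TZVP//B3LYP-D3(BJ)/def2-SVP in the gas phase that comes to 46.6 kcal/mol.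

Now the structures stay and the method changes. Keeping the structures of the saddle point and of the minima on both sides as B3LYP-D3(BJ)/def2-SVP gave them, the barrier in electronic energy above the reactant at its lowest located minimum in the gas phase is 42.3 kcal/mol at B3LYP-D3(BJ)/def2-SVP, 50.5 kcal/mol at ωB97X-D/6-311+G(d,p), 51.0 kcal/mol at ωB97X-D/def2-TZVP and 51.0 kcal/mol at ωB97M-V/def2-TZVP. Going from B3LYP-D3(BJ)/def2-SVP to ωB97X-D/6-311+G(d,p)//B3LYP-D3(BJ)/def2-SVP, in electronic energy in the gas phase, raises the barrier, counted from the reactant at its lowest located minimum, by 8.2 kcal/mol. Likewise, going from B3LYP-D3(BJ)/def2-SVP to ωB97X-D/def2-TZVP//B3LYP-D3(BJ)/def2-SVP, in electronic energy in the gas phase, raises the barrier, counted from the reactant at its lowest located minimum, by 8.7 kcal/mol.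

Where does the step lead? The path ends with a reaction energy in electronic energy between the minima at the two ends of the path at ωB97M-V/def2-TZVP//B3LYP-D3(BJ)/def2-SVP in the gas phase that comes to 24.4 kcal/mol. The same two minima also show a reaction energy in electronic energy between the minima at the two ends of the path at B3LYP-D3(BJ)/def2-SVP in the gas phase that comes to 21.4 kcal/mol. The separated products show a reaction energy in electronic energy between the separate, relaxed molecules of the two sides at ωB97M-V/def2-TZVP//B3LYP-D3(BJ)/def2-SVP in the gas phase that comes to 25.9 kcal/mol. As for the energy balance, the blind forecast of 24.0 kcal/mol for the reaction energy in electronic energy between the separate, relaxed molecules of the two sides at ωB97M-V/def2-TZVP//B3LYP-D3(BJ)/def2-SVP in the gas phase lies 1.9 kcal/mol under the calculated value and counts as a hit.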